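Which bonds have to be made and broken in `C[Se@@:3]([CH2:4][C:1](C(F)(F)C(F)(F)F)=[CH2:5])=[O:2]>>C[Se:3][O:2][CH2:5][C:1](C(F)(F)C(F)(F)F)=[CH2:4]`, and what should I allow for on its barrier?

One bond has to be made, C5-O2, and one has to be broken, C4-Se3. As drawn, from left to right, this step is a [2,3]-sigmatropic rearrangement of an allylic sulfoxide or selenoxide (the Mislow-Evans type).

Let us go through the reactant patiently, starting at selenium. As drawn, Se3 carries three groups: a methyl group, the oxygen O2 through a double bond, and the methylene carbon C4. Selenium is also drawn with a defined configuration. C4 bears two hydrogens and is joined to C1, the inner carbon of the alkene. C1 has no hydrogen. Besides C4 and its alkene partner C5, it bears a pentafluoroethyl group, with two fluorines on the carbon attached to C1 and three on the terminal carbon. C5 is the methylene end of the alkene and also bears two hydrogens.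

Now read the chain O2, Se3, C4, C1, C5 from one end to the other. The new bond joins its two ends, and at the saddle point these reacting atoms form a ring of five atoms. Three further bonds change their order. C1-C4 rises to a double bond. C5-C1 drops to a single bond. Se3-O2 drops to a single bond.

In the product, O2 links Se3 to C5, selenium bears just the methyl group and O2, and C4 is the methylene end of the alkene at C1.

Both barriers are electronic energies in the gas phase, counted from the reactant at its lowest located minimum, on geometries from B3LYP-D3(BJ)/def2-SVP. Between B3LYP-D3(BJ)/def2-SVP and B3LYP-D3(BJ)/def2-TZVP this step's barrier moves by +3.5 kcal/mol: from 7.2 kcal/mol to 10.7 kcal/mol. Of its class 99 steps are computed alike: for them that move has a median of +5.9 kcal/mol, and eight of ten lie between +2.4 kcal/mol and +7.2 kcal/mol: this step lies inside that span. Add the class's median to a barrier at B3LYP-D3(BJ)/def2-SVP: in eight of ten or more of these steps the sum lay within 3.5 kcal/mol of the barrier at B3LYP-D3(BJ)/def2-TZVP; on a next step of the class allow for as much. This step's own sum, 13.1 kcal/mol, misses its barrier at B3LYP-D3(BJ)/def2-TZVP by 2.4 kcal/mol: within the allowance; without the median added the miss is 3.5 kcal/mol; this step is one of the 99 steps counted.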